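How far along its path does the saddle point of this step lie, and does the step go with the others of its class?

Let us begin at the reacting atoms, with the groups that the drawing puts on them and next to them: `C[C:6](=[O:7])[O:4][CH2:9][CH2:1]c1ccccn1>>C[C:6]([OH:7])=[O:4].c1ccc([CH:1]=[CH2:9])nc1`. The left side holds one molecule, the acetate ester `C[C:6](=[O:7])[O:4][CH2:9][CH2:1]c1ccccn1`. Its acid part has a methyl group on C6, and C6 carries two oxygens: O7, doubly bonded, and O4, singly bonded, which links on to C9. C9 is a methylene carbon with two hydrogens, and its neighbours are O4 and C1. C1 is a methylene carbon too: it holds H1 and a second hydrogen, and its remaining bond goes to a pyridine ring, at the ring carbon next to the ring nitrogen. The pyridine ring thus sits directly on C1, the carbon that gives up a hydrogen, and one carbon away from O4. C9 bears no substituent beyond its two hydrogens. The right side holds two molecules: acetic acid, `CC(=O)O`, and the vinylpyridine `[CH2:9]=[CH:1]c1ccccn1`, in which the ring sits on C1, now an alkene carbon, and C9 is the methylene end.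

The step drawn here, read from left to right, is an ester pyrolysis (syn elimination of an acid from a carboxylic or carbonic ester).

Now go through the bonds by their labels. H1 passes from carbon to oxygen: H1-C1 breaks and H1-O7 forms. C9-O4 breaks, and this separates the acid part from the two-carbon chain that carries the pyridine ring. Three further bonds keep their atoms and change their order: C1-C9 rises to a double bond, O4-C6 rises to a double bond, and C6-O7 drops to a single bond. Read along the atoms, the two oxygens swap roles. O7, the carbonyl oxygen of the ester, becomes the hydroxyl oxygen of the acid, and O4, the oxygen joined to C9 in the ester, becomes the carbonyl oxygen of the acid. C6 keeps both oxygens and its methyl group. The atoms H1, O7, C6, O4, C9 and C1 are the ones that take part, and at the saddle point the reacting atoms form a ring of six atoms.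

Energies are electronic, at B3LYP-D3(BJ)/def2-SVP in the gas phase, counted from the minimum at the reactant end of the path; how far a bond has come means the share made of its change in Wiberg bond order between the path's two ends. The barrier comes to 42.3 kcal/mol, the reaction energy to +10.9 kcal/mol. The saddle point in numbers: H1-O7 1.19 Å (bond order 0.46), H1-C1 1.43 Å (bond order 0.36) and C9-O4 1.80 Å (bond order 0.51).

On the mean the three forming and breaking bonds have come 55% of their way at the saddle point; the 217 steps of its class computed alike show a median of 53%, eight of ten between 50% and 55%: this step lies at the upper edge of that span, within a point of its end. Of these steps the half with a reaction energy of +8.8 kcal/mol or under has its saddle points at a median of 52%, the other half at 53%: within a point of each other: in this class the two halves do not part; this step is of the more uphill half. Beside two other classes computed alike, from the most downhill on, each with its median reaction energy and the median of how far the bonds have come at its saddle points: 384 steps of the kind a 1,3-dipolar cycloaddition of a nitrile sulfide to an alkyne: -75.1 kcal/mol, 18%; 97 steps of the kind a [2,3]-sigmatropic rearrangement of an allylic sulfoxide or selenoxide (the Mislow-Evans type): -10.3 kcal/mol, 45%; this step's own class, 217 steps: +8.8 kcal/mol, 53%. A next step of this step's class has 3 points to allow for around the class's median: eight of ten or more of its steps keep within that. At the more reliable ωB97M-V/def2-TZVP the median reaction energy for the 1,3-dipolar cycloaddition of a nitrile sulfide to an alkyne would be about -83 kcal/mol in place of -75.1 kcal/mol. At ωB97M-V/def2-TZVP the median reaction energy for the [2,3]-sigmatropic rearrangement of an allylic sulfoxide or selenoxide would be about -1 kcal/mol in place of -10.3 kcal/mol. In solution an allylic sulfoxide is as a rule more stable than its sulfenate, so that rearrangement usually runs slightly uphill.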